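The bonds to be made and broken can be read from the labelled atoms of the reaction `c1cc([C:3]2=[CH:8][C@@H:7]3O[C@H:6]2[CH:4]=[CH:2]3)co1>>[CH:2]#[CH:4].c1cc(-[c:3]2[cH:6]o[cH:7][cH:8]2)co1`. As drawn, from left to right, this step is a retro-Diels-Alder loss of an alkyne from a 7-oxanorbornadiene to a furan. The two bonds that break are C6-C4 and C7-C2; every other change is one of order, along bonds present in the reactant.

The reactant `[CH:2]1=[CH:4][C@@H:6]2O[C@H:7]1[CH:8]=[C:3]2c1ccoc1` is bicyclic, with C6 and C7 as its bridgeheads. Each bridgehead carries one hydrogen and is bonded to the bridging oxygen. Two further bridges join C6 and C7: one is made of C3 and C8, linked by a double bond, and the other of C4 and C2, also linked by a double bond. C6 is bonded to C3 and C4, while C7 is bonded to C8 and C2. The six carbon atoms form a six-membered ring, and the oxygen bridge divides it into two five-membered rings that share that oxygen.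

The substituent stands on C3: a furyl group, attached through a ring carbon that is not adjacent to its oxygen. C8, C4 and C2 each carry one hydrogen, and the C4 and C2 bridge bears no substituent.

As C6-C4 and C7-C2 break, C6-C3 rises to a double bond and C8-C7 rises to a double bond, while C3-C8 drops to a single bond. The new ring is a five-membered furan made of C3, C6, the oxygen, C7 and C8, and C3 now links it to the furyl group. C2-C4 becomes the triple bond of acetylene, each of its carbons bearing one hydrogen.

Barriers from the reactant at its lowest located minimum, in electronic energy, in the gas phase, on geometries optimised at B3LYP-D3(BJ)/def2-SVP. This step's barrier is 38.1 kcal/mol at B3LYP-D3(BJ)/def2-SVP and 42.9 kcal/mol at ωB97M-V/def2-TZVP: it moves by +4.8 kcal/mol. For that change the class's median is +5.4 kcal/mol over 153 steps computed alike; eight of ten lie between +3.9 kcal/mol and +7.1 kcal/mol; this step lies inside that span. Add the class's median to a barrier at B3LYP-D3(BJ)/def2-SVP: in eight of ten or more of these steps the sum lay within 1.7 kcal/mol of the barrier at ωB97M-V/def2-TZVP; on a next step of the class allow for as much. On this step itself 38.1 kcal/mol with the median added gives 43.5 kcal/mol, 0.6 kcal/mol from the 42.9 kcal/mol at ωB97M-V/def2-TZVP: within that allowance.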